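Here is the step as drawn: `[H]/[N:2]=[CH:9]\C.C[N:5]([NH2:1])[CH2:4]N>>C[CH:9]([NH2:2])[CH2:4]N.[H]/[N:1]=[N:5]\C`. On the left, C9 carries a methyl group and a hydrogen and is double-bonded to N2, which holds one hydrogen. In the other molecule, N5 carries three groups: a methyl group, the amino nitrogen N1 with H1 on it, and the methylene carbon C4 with an amino group on it. On the right, C9 has a methyl group, a hydrogen, N2 and C4 around it. N5 keeps its methyl group and now stands double-bonded to N1, which keeps one hydrogen. All four molecules are neutral, two going in and two coming out.

Reading across, the methylene carbon has changed partners and so has the hydrogen. C4-N5 breaks and C4-C9 forms. N1-H1 breaks and H1-N2 forms. N5-N1 rises to a double bond, and C9-N2 drops to a single bond. At the saddle point the reacting atoms C4, C9, N2, H1, N1 and N5 form a ring of six atoms.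

The saddle point and the minima on both sides were optimised at B3LYP-D3(BJ)/def2-SVP, in the gas phase. Every other level here is a single-point energy on those same geometries. As a synthetic chemist, I want plain answers to plain questions. How high is the barrier for this exchange of partners? What does the overall change cost or give back? And how far does each number differ from one level to another?

What follows is electronic energy at B3LYP-D3(BJ)/def2-SVP in the gas phase wherever nothing else is named, with each barrier counted from the separated molecules. For the saddle point the calculation finds a barrier in electronic energy above the separated molecules at B3LYP-D3(BJ)/def2-SVP in the gas phase that comes to 61.8 kcal/mol. The overall change comes with a reaction energy of 3.0 kcal/mol in electronic energy between the separate, relaxed molecules of the two sides at B3LYP-D3(BJ)/def2-SVP in the gas phase.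

The geometry's own level contains a dispersion term, so that term is the place to start. At B3LYP-D3(BJ)/def2-SVP, in electronic energy, the D3(BJ) dispersion term lowers the barrier, counted from the separated molecules, by 7.1 kcal/mol. The single point with the term left out gives a barrier in electronic energy above the separated molecules at B3LYP/def2-SVP//B3LYP-D3(BJ)/def2-SVP in the gas phase that comes to 68.9 kcal/mol. Alongside it stands a reaction energy of 3.2 kcal/mol in electronic energy between the separate, relaxed molecules of the two sides at B3LYP/def2-SVP//B3LYP-D3(BJ)/def2-SVP in the gas phase.

Now the functional and the basis set both change. The next single point gives a barrier in electronic energy above the separated molecules at M06-2X/def2-TZVP//B3LYP-D3(BJ)/def2-SVP in the gas phase that comes to 76.3 kcal/mol. For the overall change it has a reaction energy of 2.1 kcal/mol in electronic energy between the separate, relaxed molecules of the two sides at M06-2X/def2-TZVP//B3LYP-D3(BJ)/def2-SVP in the gas phase. Set against the geometry's own level, the shift is plain to state: in electronic energy in the gas phase, the change from B3LYP-D3(BJ)/def2-SVP to M06-2X/def2-TZVP//B3LYP-D3(BJ)/def2-SVP raises the barrier, counted from the separated molecules, by 14.5 kcal/mol.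

The last single point keeps that basis set and swaps the functional once again. It gives a barrier in electronic energy above the separated molecules at ωB97M-V/def2-TZVP//B3LYP-D3(BJ)/def2-SVP in the gas phase that comes to 78.9 kcal/mol. The two sides of the equation stand apart by a reaction energy of 1.0 kcal/mol in electronic energy between the separate, relaxed molecules of the two sides at ωB97M-V/def2-TZVP//B3LYP-D3(BJ)/def2-SVP in the gas phase. That leaves one shift to state: in electronic energy in the gas phase, the change from B3LYP-D3(BJ)/def2-SVP to ωB97M-V/def2-TZVP//B3LYP-D3(BJ)/def2-SVP raises the barrier, counted from the separated molecules, by 17.0 kcal/mol.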